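Notes to self on this step: `N#CC[C:8]1=[C:4](C(F)(F)F)[CH2:5][S:6](=O)(=O)[CH2:3]1>>N#CC[C:8]([C:4](C(F)(F)F)=[CH2:5])=[CH2:3].O=[S:6]=O`. Bonds that change: C5-S6 breaks and C3-S6 breaks, and no new bond forms between atoms that were apart. C5-C4 rises to a double bond, C8-C3 rises to a double bond, and C4-C8 drops to a single bond. Drawn out, that turns one double bond into two, with C5 and C3 as the methylene ends of the new chain.

The step drawn here, read from left to right, is a cheletropic loss of sulfur dioxide from a 3-sulfolene to a diene.

Now the structures in detail. The reactant `N#CC[C:8]1=[C:4](C(F)(F)F)[CH2:5][S:6](=O)(=O)[CH2:3]1` is a five-membered ring of four carbons and one sulfur. The sulfur, S6, carries two oxygens and keeps both: it leaves as `O=[S:6]=O`, next to the diene `[CH2:3]=[C:8](CC#N)[C:4](=[CH2:5])C(F)(F)F`. C5 and C3 are the two methylene carbons of the ring. Each is bonded to S6, with C5 also bonded to C4 and C3 also bonded to C8. C4 bears the trifluoromethyl group and C8 the cyanomethyl chain, and neither group appears among the bonds that change. The ring differs on its two sides: one carbon-sulfur bond sits beside the trifluoromethyl carbon, the other beside the cyanomethyl carbon. On the right-hand side no ring remains, and the four carbons form an open chain, C5, C4, C8, C3 in that order. Both breaking bonds end at the same atom, S6.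

Open points for this step. Where along the path does the transition state lie? Do C5-S6 and C3-S6 change together or one after the other? How high is the top of the path, and where does the far end stand relative to the start?

For the numbers from here on, energies are given in electronic energy at B3LYP-D3(BJ)/def2-SVP in the gas phase, unless something else is named, and a barrier is counted from the minimum at the reactant end of the path. Also, the bond orders are of Wiberg's kind, in the IAO basis and the charges are IAO charges.

Walk the path now, with S6 between C5 and C3 as the atom to watch. 1% into the stretch of the path in which the bonds change, the electronic energy at B3LYP-D3(BJ)/def2-SVP in the gas phase stands at 5.7 kcal/mol above the minimum at the reactant end of the path; C5-S6 is 1.88 Å long (bond order 0.70), C3-S6 is 1.86 Å long (0.71).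

Next look at S6 and its two carbon neighbours at the top of the path. 50% into that stretch the energy stands at 19.7 kcal/mol; C5-S6 is 2.38 Å long (bond order 0.31), C3-S6 is 2.23 Å long (0.38). The transition state comes at 50% of the stretch of the path in which the bonds change, and judged by how far the bond changes have come, the transition state is central.

The climb to that saddle point comes out as a 19.7 kcal/mol barrier in electronic energy above the minimum at the reactant end of the path at B3LYP-D3(BJ)/def2-SVP in the gas phase. Beside it stands a 33.5 kcal/mol barrier in electronic energy above the minimum at the reactant end of the path at ωB97M-V/def2-TZVP//B3LYP-D3(BJ)/def2-SVP in the gas phase.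

Now the timing of the two carbon-sulfur bonds. C5-S6 is half changed at 45% of the stretch of the path in which the bonds change, and C3-S6 is half changed at 50% of that stretch. Along the path the bonds change in one stage.

Past the saddle point, the thing to watch is still S6, and what is left of its links to C5 and C3. 97% into the stretch of the path in which the bonds change, the electronic energy at B3LYP-D3(BJ)/def2-SVP in the gas phase stands at 7.9 kcal/mol above the minimum at the reactant end of the path; C5-S6 is 2.86 Å long (bond order 0.05), C3-S6 is 2.77 Å long (0.07). At 97% of that stretch the path is not yet at its end: the energy there lies 8.9 kcal/mol above the minimum at the product end of the path. The step has a reaction energy in electronic energy between the minima at the two ends of the path at B3LYP-D3(BJ)/def2-SVP in the gas phase that comes to -1.0 kcal/mol. The def2-SVP basis is too small for the bonds of oxidised sulfur. B3LYP-D3(BJ)/def2-SVP puts this step's reaction energy too low: on the same geometries ωB97M-V/def2-TZVP gives +11.5 kcal/mol. In electronic energy the step is therefore uphill, not downhill.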